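`CO[C:7]([O:8][CH2:3][C:1](c1ccccc1)=[CH2:6])=[S:9]>>CO[C:7](=[O:8])[S:9][CH2:6][C:1](c1ccccc1)=[CH2:3]`

`CO[C:7]([O:8][CH2:3][C:1](OC(F)(F)F)=[CH2:6])=[S:9]>>CO[C:7](=[O:8])[S:9][CH2:6][C:1](OC(F)(F)F)=[CH2:3]`

The two reactions shown share their class: either one, taken from left to right as drawn, is a [3,3] rearrangement of an O-allylic thiono compound to the S-allylic thiolo compound, drawn as one step.

Same in both reactions: the labelled atoms C1, C3, C6, C7, O8 and S9, and the bond changes among them, so these get one note for the two. Left-hand side of each member: the O-allylic thiono compound. C7 carries a methoxy group, a double bond to S9 and a single bond to O8; O8 is joined to C3, C3 to C1, and C1 is double-bonded to the methylene carbon C6. Right-hand side of each member: the S-allylic thiolo compound, with C3 as the methylene end. New on the right: S9-C6 forms. Gone from the left: O8-C3 breaks. C7-O8 rises to a double bond and S9-C7 drops to a single bond. C3-C1 rises to a double bond and C1-C6 drops to a single bond. The one group that changes from member to member is the one on C1: a phenyl ring in the phenyl member, a trifluoromethoxy group, attached through its oxygen, in the trifluoromethoxy member. On both sides it stands directly on C1, an atom with bonds that change, and next to C3 and C6, the carbons at the ends of the bonds that break and form.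

Structures are not part of the comparison: reactants and products are those of B3LYP-D3(BJ)/def2-SVP, and so are the harmonic frequencies; only the kind of energy changes; level and medium stay B3LYP-D3(BJ)/def2-SVP and the gas phase; for both members the reaction energy is taken between the reactant and the product, each at its lowest located minimum, right-hand side less left-hand side; which member has the lower, that is the more negative, reaction energy is said only for differences above 1.0 kcal/mol; in the free energies the temperature is 298.15 K and each molecule is an ideal gas at 1 atm.

For the reaction energy in electronic energy the calculation returns -15.0 kcal/mol for the phenyl member and -15.0 kcal/mol for the trifluoromethoxy member; the two are the same to the tenth: too close to call.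

The phenyl member has a reaction energy of -15.7 kcal/mol in free energy, the trifluoromethoxy member one of -16.8 kcal/mol; the trifluoromethoxy member's reaction energy is the lower of the two, by 1.1 kcal/mol.

Run the trifluoromethoxy member's reaction forwards and the phenyl member's backwards, on paper: the energy of that exchange is the trifluoromethoxy member's reaction energy less the phenyl member's.

The shifts from electronic energy to free energy are -0.7 kcal/mol (the phenyl member) and -1.8 kcal/mol (the trifluoromethoxy member): the difference goes from 0.0 kcal/mol to -1.1 kcal/mol, a change of 1.1 kcal/mol.

For this class the count runs over 143 pairs, which draw on 121 reactions: this change of the kind of energy shifts a reaction energy by 0.8 kcal/mol and the difference within a pair by 0.5 kcal/mol, median sizes; in eight pairs out of ten the difference changes by at most 1.2 kcal/mol; 64 pairs can be ranked in electronic energy, and in free energy the ranking is unchanged in 47, reversed in 1 and lost, as too close, in 16; this pair was itself counted.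

For a pair of the class that was not counted, estimate the difference in free energy by the one in electronic energy; eight times out of ten the two lie within 1.2 kcal/mol; the ranking is kept in 47 of 64 ranked pairs; single reaction energies are shifted more, but less than twice as much: 0.8 kcal/mol against 0.5 kcal/mol in the median; the accuracy of the harmonic treatment is not what these counts test.

For this pair the rule is off by 1.1 kcal/mol, a miss within the 1.2 kcal/mol that covers eight pairs in ten; no ranking can be given in electronic energy; in free energy the trifluoromethoxy member is the lower.

How often such an estimate holds was counted on some computed cases of the class; for further cases it may hold less often.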